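The question is what each molecule of this step is, and which bonds between its labelled atoms are gone or new on the product side. Read from the structures, `O=[C:3]1[CH2:6]/[C:7](=C\Cc2ccccc2)[O:4]1>>O=[C:3]=[CH2:6].C(Cc1ccccc1)=[C:7]=[O:4]` has a carbonyl oxygen on C3, two hydrogens on C6, and on C7 an exocyclic double bond to a carbon bearing one hydrogen and a benzyl group. The step drawn here, read from left to right, is a [2+2] cycloreversion of a 4-alkylidene beta-lactone to two ketenes. The reactant `O=[C:3]1[CH2:6]/[C:7](=C\Cc2ccccc2)[O:4]1` is a lactone whose ring has four atoms. C3 is its acyl carbon, joined through O4 to C7, and C6 is the methylene carbon between C3 and C7. Two molecules stand on the product side. Ketene `[CH2:6]=[C:3]=O` holds C3 and C6, with C6 as its methylene end. The substituted ketene `[O:4]=[C:7]=CCc1ccccc1` holds C7 and O4, with O4 as its terminal oxygen and the carbon bearing the benzyl group as its other end. Two ring bonds are gone: C6-C7 breaks and C3-O4 breaks. These two bonds share no atom. No new bond joins a pair of atoms that were unbonded in the reactant. C6-C3 rises to a double bond, and O4-C7 rises to a double bond. A single level serves throughout, B3LYP-D3(BJ)/def2-SVP in the gas phase, for geometries and harmonic frequencies too; each reaction energy is the difference between the separate, relaxed molecules of the two sides: what the product side has, less what the reactant side has; in this class one molecule becomes two; 298.15 K, every species an ideal gas at 1 atm. This step has an electronic reaction energy of 30.3 kcal/mol; in free energy it stands at 12.1 kcal/mol: a correction of -18.2 kcal/mol. By itself the entropy term is -14.4 kcal/mol: each of the two products has translation and rotation of its own, where the one reactant had a single share; the rest of the correction, -3.8 kcal/mol, is zero-point energy and thermal enthalpy. Class aside, over 8,144 computed steps in which one molecule becomes two, none larger than 24 non-hydrogen atoms, the median of the corrections is -15.1 kcal/mol and four in five fall between -17.1 kcal/mol and -13.3 kcal/mol; for a step whose class is not counted, that gives: electronic reaction energy less 15.1 kcal/mol, margin 2.0 kcal/mol. The margin is too narrow for some kinds of splitting, though, which take off about 18 kcal/mol. In this class by itself 54 steps are counted: a median correction of -17.2 kcal/mol, with four in five from -17.7 kcal/mol to -16.9 kcal/mol; this step's own correction lies under that range. For a further step of the class: take 17.2 kcal/mol off its electronic reaction energy to obtain the one in free energy; margin 0.5 kcal/mol, as far as that range reaches from the median; what the margin covers is the correction's spread, not the error of a reaction energy. On this step, by the count of molecules alone, 30.3 kcal/mol less 15.1 kcal/mol gives 15.2 kcal/mol, 3.1 kcal/mol from the computed 12.1 kcal/mol: outside the count's margin of 2.0 kcal/mol. With the class's median instead, 30.3 kcal/mol less 17.2 kcal/mol makes 13.1 kcal/mol, 1.0 kcal/mol away from the computed 12.1 kcal/mol, outside the class's margin of 0.5 kcal/mol; here the class's rule comes nearer.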